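Start with the ring at the saddle point of this step: six reacting atoms in a chair, taken from the reaction `CCO[C@H:3]([O:7][CH:4]=[CH2:5])[CH:2]=[CH2:8]>>CCO/[CH:3]=[CH:2]\[CH2:8][CH2:5][CH:4]=[O:7]`. Those six are C3, C2, C8, C5, C4 and O7.

Now read the reactant. C3 is a stereocentre with four different things on it: a hydrogen, the ethoxy oxygen, O7 and C2. C2 is double-bonded to the terminal carbon C8. O7 goes on to C4, and C4 is double-bonded to the terminal carbon C5. So the reactant holds a chain of six atoms, C8, C2, C3, O7, C4, C5, with a double bond at each end and the two ends unbonded.

C5 and C8 are the two methylene ends, and the product has them joined: C5-C8 forms. That new bond is the only one that forms. In the middle of the chain O7-C3 breaks, the only bond lost. The remaining four bonds of the chain change order, each as the drawn structures demand. C4-O7 rises to a double bond, which leaves C4 as the carbon of an aldehyde group, and C5-C4 drops to a single bond. On the other side, C3-C2 rises to a double bond and C2-C8 drops to a single bond.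

Read the product from the ethoxy end. The ethoxy oxygen still stands on C3, which is now a double-bond carbon and no longer a stereocentre. The ethoxy oxygen and C8 are drawn cis across that double bond. From C2 the chain runs through C8 and C5, two methylene groups, to C4 and the aldehyde oxygen O7. The ethyl group takes no part, and no bond in the ethoxy group changes. Both ends of the step are open chains: the reactant's ends are joined in the product, and its middle is cut.

How high is the barrier for this one step?

Each number in a solvent rests on single points at the gas-phase geometries, in electronic energy at B3LYP-D3(BJ)/def2-SVP, and is set against the gas phase; the barrier is counted from the minimum at the reactant end of the path; up to 0.5 kcal/mol counts as about the same. The calculation finds a barrier of 23.2 kcal/mol in the gas phase. For acetonitrile, the conductor-like model lowers the barrier by 1.6 kcal/mol; SMD lowers it by 1.8 kcal/mol. For toluene, the conductor-like model lowers the barrier by 0.9 kcal/mol; SMD lowers it by 1.3 kcal/mol. Acetonitrile leaves the barrier 0.7 kcal/mol below where toluene leaves it, both in the conductor-like model. By charge is meant the IAO charge.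

The labelled atoms are C3, C2, C8, C5, C4 and O7, the atoms of the chain as drawn, and at them C5-C8 forms, O7-C3 breaks, C4-O7 rises to a double bond, C3-C2 rises to a double bond, C5-C4 drops to a single bond and C2-C8 drops to a single bond.

At the transition state the labelled atoms bear about as much charge, signs aside, as at the reactant end of the path. Of every 100 steps computed alike whose labelled atoms bear about as much charge, signs aside, at the transition state, acetonitrile in the conductor-like model lowers the barrier in 51, leaves it about the same in 33 and raises it in 16: this step is one of the 51 with the lower barrier; in SMD acetonitrile lowers this step's barrier.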